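A: The forecaster saw the two drawn structures, `[CH2:8]=[C:7](OC)[O:2][CH2:6]/[CH:1]=[CH:4]/C(=O)OCC` and `C=C[C@@H](CC(=O)OC)C(=O)OCC`, the list of bonds that change, the boat and s-trans shape of the path, and the method. It saw no energy, no length and no bond order.

B: What can anyone read off the drawing?

A: Six atoms take part: C4, C1, C6, O2, C7 and C8. C8-C4 forms and O2-C6 breaks. C7 carries a methoxy group, C4 carries the ethyl ester group, and O2 ends as the carbonyl oxygen of a methyl ester.

B: How did it get to a barrier?

A: The forecaster reasoned that the methoxy group makes C8 nucleophilic and, mistakenly, that the ester group makes C4 an acceptor, though a conjugated ester makes the far carbon, here C1, the electrophilic one. It expected this supposed pairing to bring the barrier down against an allyl vinyl ether with no substituents. The forecaster thought that the boat would cost something over a chair, and it reasoned that the s-trans arrangement would give up part of the help from the ester group. It also expected the count from the most stable conformer to include the cost of reaching the reacting arrangement.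

B: And the geometry?

A: The forecaster pictured the carbon-oxygen bond as stretched beyond its normal length. It expected the new carbon-carbon contact to stay long. The forecaster judged that bond breaking would run somewhat further than bond making, and it concluded that the transition state would be central.

B: Then the calculation. Begin with the geometry of the six-membered ring of reacting atoms.

A: For the new bond, the optimised saddle point has a C8-C4 distance of 2.55 Å at the transition state. The forecast of 2.30 Å for C8-C4 is 0.25 Å shorter than the calculated value.

B: What of the bond to oxygen?

A: It starts from an O2-C6 distance of 1.43 Å at the reactant end of the path, and the saddle point shows an O2-C6 distance of 1.87 Å at the transition state. On that length, the forecast of 1.98 Å for O2-C6 is 0.11 Å longer than the calculated value and counts as a hit.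

B: How far have the two bonds come in terms of bond order?

A: A word on definitions: the charges are IAO charges and the bond orders are of Wiberg's kind, in the IAO basis, at B3LYP-D3(BJ)/def2-SVP. By that measure C8-C4 has made 21% of its change in bond order at the transition state, and O2-C6 has made 49% of its change in bond order. Over the pair, the two forming and breaking bonds have made 35% of their change in bond order on average.

B: Where does that put the saddle point along the path?

A: The blind forecast that the transition state would be central does not hold: the transition state is early.

B: How high is it?

A: The convention comes before the value: energies are given in free energy (harmonic, 1 atm) at ωB97M-V/def2-TZVP//B3LYP-D3(BJ)/def2-SVP in the gas phase, unless something else is named, and a barrier is counted from the reactant at its lowest located minimum. The path computed for this step runs through the boat saddle point. The climb comes out as a 28.1 kcal/mol barrier in free energy (harmonic, 1 atm) above the reactant at its lowest located minimum at ωB97M-V/def2-TZVP//B3LYP-D3(BJ)/def2-SVP in the gas phase. Set against that value, the blind forecast of 27.5 kcal/mol for the barrier in free energy (harmonic, 1 atm) above the reactant at its lowest located minimum at ωB97M-V/def2-TZVP//B3LYP-D3(BJ)/def2-SVP in the gas phase lies 0.6 kcal/mol under the calculated value and counts as a hit.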